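`C/[N+:5]([O-:6])=[CH:1]/c1ccccc1Cl.C[C:7]1=[CH:9]C1`

The ring in which the bonds change has five atoms, C1, N5 and O6 from one reactant and C7 and C9 from the other: `C/[N+:5]([O-:6])=[CH:1]/c1ccccc1Cl.C[C:7]1=[CH:9]C1>>C[N:5]1[O:6][C@:7]2(C)C[C@@H:9]2[C@@H:1]1c1ccccc1Cl`. C1 carries the chlorinated benzene ring and a hydrogen, N5 carries a methyl group and the positive charge, and O6 bears the negative charge. C7 carries a methyl group and C9 a hydrogen, and the double bond between them lies in a three-membered ring. Two bonds form, C1-C9 and O6-C7. C1-N5 drops to a single bond, and C9-C7 drops to a single bond. As drawn, from left to right, this step is a 1,3-dipolar cycloaddition of a nitrone to an alkene. The group on the reacting carbon of the ring sits under the dipole's middle atom, and the ring that holds the reacting double bond points away from that atom.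

This step has one saddle point, yet its barrier can be quoted as several different numbers. How high is it, and how far does the number move with the kind of energy, the level and the medium? What follows is electronic energy at ωB97M-V/def2-TZVP on geometries from B3LYP-D3(BJ)/def2-SVP in the gas phase, with each barrier counted from the separated molecules, wherever nothing else is named. The calculation gives an 8.3 kcal/mol barrier at ωB97M-V/def2-TZVP//B3LYP-D3(BJ)/def2-SVP in the gas phase, in electronic energy, above the separated molecules.

What becomes of that number when the bare electronic energy gives way to other kinds of energy? Zero-point energy is the energy of vibration that every molecule retains in its lowest vibrational state. With that term included, the saddle point carries a 9.3 kcal/mol barrier at ωB97M-V/def2-TZVP//B3LYP-D3(BJ)/def2-SVP in the gas phase, in electronic energy with zero-point energy, above the separated molecules. Enthalpy comes next, as an 8.7 kcal/mol barrier at ωB97M-V/def2-TZVP//B3LYP-D3(BJ)/def2-SVP in the gas phase, in enthalpy, above the separated molecules.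

And with free energy? The calculation reaches a 22.7 kcal/mol barrier at ωB97M-V/def2-TZVP//B3LYP-D3(BJ)/def2-SVP in the gas phase, in free energy (harmonic, 1 atm), above the separated molecules. The treatment of the low modes enters next, and the saddle point stands at a 23.1 kcal/mol barrier at ωB97M-V/def2-TZVP//B3LYP-D3(BJ)/def2-SVP in the gas phase, in free energy (low modes after Grimme, 1 atm), above the separated molecules. The standard state is the last item in this series. On the other standard state, the harmonic treatment gives a 20.8 kcal/mol barrier at ωB97M-V/def2-TZVP//B3LYP-D3(BJ)/def2-SVP in the gas phase, in free energy (harmonic, 1 M), above the separated molecules. The low-mode treatment on that standard state gives a 21.2 kcal/mol barrier at ωB97M-V/def2-TZVP//B3LYP-D3(BJ)/def2-SVP in the gas phase, in free energy (low modes after Grimme, 1 M), above the separated molecules.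

How much does the number depend on the level of theory, with the geometries left as they are? With the saddle point and the minima on both sides kept as optimised at B3LYP-D3(BJ)/def2-SVP, the barrier in electronic energy above the separated molecules in the gas phase comes to 3.7 kcal/mol at B3LYP-D3(BJ)/def2-SVP, 8.7 kcal/mol at B3LYP-D3(BJ)/def2-TZVP, 10.2 kcal/mol at M06-2X/def2-TZVP, 9.1 kcal/mol at ωB97X-D/6-311+G(d,p) and 8.3 kcal/mol at ωB97M-V/def2-TZVP.

Each of these levels can be set against the level of the geometry itself. With the functional kept, from B3LYP-D3(BJ)/def2-SVP to B3LYP-D3(BJ)/def2-TZVP//B3LYP-D3(BJ)/def2-SVP the barrier, counted from the separated molecules, rises by 5.0 kcal/mol; both barriers are in electronic energy in the gas phase. Turning to the next level, from B3LYP-D3(BJ)/def2-SVP to M06-2X/def2-TZVP//B3LYP-D3(BJ)/def2-SVP the barrier, counted from the separated molecules, rises by 6.5 kcal/mol; both barriers are in electronic energy in the gas phase. For the remaining one, from B3LYP-D3(BJ)/def2-SVP to ωB97X-D/6-311+G(d,p)//B3LYP-D3(BJ)/def2-SVP the barrier, counted from the separated molecules, rises by 5.4 kcal/mol; both barriers are in electronic energy in the gas phase.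

What does a continuum medium do to the barrier? Two solvents, each under two models, settle this question. The barrier, counted from the separated molecules, rises by 1.1 kcal/mol on the way from the gas phase into a conductor-like polarizable continuum model of toluene, at B3LYP-D3(BJ)/def2-SVP, in electronic energy. With the other model of that solvent, the barrier, counted from the separated molecules, rises by 2.8 kcal/mol on the way from the gas phase into the SMD (solvation model based on density) continuum model of toluene, at B3LYP-D3(BJ)/def2-SVP, in electronic energy. For the second solvent, the barrier, counted from the separated molecules, rises by 1.9 kcal/mol on the way from the gas phase into a conductor-like polarizable continuum model of acetonitrile, at B3LYP-D3(BJ)/def2-SVP, in electronic energy. Its other model completes the series: the barrier, counted from the separated molecules, rises by 2.8 kcal/mol on the way from the gas phase into the SMD (solvation model based on density) continuum model of acetonitrile, at B3LYP-D3(BJ)/def2-SVP, in electronic energy.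

Where does the step lead, once C1-C9 and O6-C7 stand in the product? The step has a -48.7 kcal/mol reaction energy at ωB97M-V/def2-TZVP//B3LYP-D3(BJ)/def2-SVP in the gas phase, in electronic energy, between the minima at the two ends of the path. The same path shows a -39.3 kcal/mol reaction energy at B3LYP-D3(BJ)/def2-SVP in the gas phase, in electronic energy, between the minima at the two ends of the path.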